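`Br/[CH:3]=[CH:8]/[CH:4]=[CH2:2].C[N:9]=[O:7]>>C[N:9]1[C@H:3](Br)[CH:8]=[CH:4][CH2:2][O:7]1`

`[CH2:3]=[CH:8][CH:4]=[CH2:2].C[N:9]=[O:7]>>C[N:9]1[CH2:3][CH:8]=[CH:4][CH2:2][O:7]1`

Read from left to right, both reactions drawn here are of one class: each is a hetero-Diels-Alder reaction of a diene with a heterodienophile.

The bromo member carries a bromine atom on C3 where the hydrogen member carries a hydrogen atom; nothing else differs between the two drawings. C3 is a terminal carbon of the diene and an atom of a new bond, which places the bromine atom directly on a reacting atom. In both members the diene is a four-carbon chain with the double bonds C3-C8 and C4-C2 joined through the single bond C8-C4. The heterodienophile in both is nitrosomethane, with its methyl group on N9 and its nitrogen-oxygen double bond N9-O7. In each reaction C3-N9 forms and C2-O7 forms. C3-C8, C4-C2 and N9-O7 each drop to a single bond, and C8-C4 rises to a double bond. Each product is a six-membered ring holding N9 and O7 as neighbours, with the methyl group still on N9; in the bromo member's product, C3 is a stereocentre bearing the bromine atom.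

Which barrier is the lower is said only for gaps over 1.0 kcal/mol; the geometries come from B3LYP-D3(BJ)/def2-SVP for both levels; the barriers are told in electronic energy, in the gas phase; either member's barrier starts from the separated molecules.

For the bromo member the barrier at B3LYP/def2-SVP is 11.6 kcal/mol, for the hydrogen member it is 10.4 kcal/mol; between the two lies a gap of 1.2 kcal/mol, the hydrogen member being the lower.

The bromo member's barrier stands at 4.6 kcal/mol and the hydrogen member's at 4.5 kcal/mol at B3LYP-D3(BJ)/def2-SVP: the two lie 0.1 kcal/mol apart, too close to call.

Set against B3LYP/def2-SVP, B3LYP-D3(BJ)/def2-SVP moves the bromo member's barrier by -7.0 kcal/mol and the hydrogen member's by -5.9 kcal/mol; taken as the hydrogen member's barrier less the bromo member's, the gap is -1.2 kcal/mol at B3LYP/def2-SVP and -0.1 kcal/mol at B3LYP-D3(BJ)/def2-SVP, a move of 1.1 kcal/mol.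

Over 509 counted pairs, made of 516 reactions of this class, barriers move by 7.2 kcal/mol in the median, gaps by 0.3 kcal/mol, each taken without its sign; in eight of ten pairs the gap moves by 0.8 kcal/mol at most; where the gap is called at B3LYP/def2-SVP, in 349 pairs, the order holds at B3LYP-D3(BJ)/def2-SVP in 322, turns in 2 and is too close to call in 25; the count holds this pair too.

Should a further pair of this class come up, the gap at B3LYP-D3(BJ)/def2-SVP is usually found within 0.8 kcal/mol of the gap at B3LYP/def2-SVP; against a gap's 0.3 kcal/mol, a barrier's own median move is 7.2 kcal/mol: twice as much or more; what is counted is how the change of level carries through a pair, not the error of either level.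

With 1.1 kcal/mol, the move of this pair's gap lies beyond the 0.8 kcal/mol that eight of ten keep; the hydrogen member has the lower barrier at B3LYP/def2-SVP; at B3LYP-D3(BJ)/def2-SVP the two are too close to call.

How often such an estimate holds was counted on some computed cases of the class; for further cases it may hold less often.

B3LYP-D3(BJ)/def2-SVP puts the barriers too low: on the same geometries ωB97M-V/def2-TZVP gives 13.7 kcal/mol for the bromo member and 13.8 kcal/mol for the hydrogen member.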